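Which bonds have to be made and broken, between which labelled atoms, in `O=[C:4]=[CH:2]/[CH:3]=[C:9](/Cc1ccccc1)[CH:7]=[CH2:1]>>O=[C:4]1[CH2:1][CH:7]=[C:9](Cc2ccccc2)[CH:3]=[CH:2]1`?

The step drawn here, read from left to right, is a six-electron ring closure of a dienylketene to a cyclohexa-2,4-dienone.

C4-C1 has to be made, and no bond is broken outright. In the reactant, C4 is the ketene carbon, double-bonded to the oxygen and to C2. C1 is the methylene end of the vinyl group on C9, and it carries two hydrogens. C9 also carries the benzyl group, while C2, C3 and C7 carry one hydrogen each. The new bond joins the two ends of the open chain of carbons C4, C2, C3, C9, C7 and C1, and these six carbons make up the six-membered ring of the product. C4-C2 drops to a single bond, as do C3-C9 and C7-C1. C2-C3 rises to a double bond, as does C9-C7. In the product, C4 is a ketone carbon bonded to C2 and to C1, and C1 is a ring methylene carbon bonded to C4 and C7. The benzyl group stands on C9, which is double-bonded to C7.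

The barriers told here are electronic energies, all at B3LYP-D3(BJ)/def2-SVP; every barrier is taken from the minimum at the reactant end of the path; every structure stays as optimised in the gas phase; a solvent model changes the energy alone. From the gas phase to a conductor-like polarizable continuum model of acetonitrile this step's barrier goes from 7.1 kcal/mol to 6.7 kcal/mol: the change of medium shifts the barrier by -0.4 kcal/mol. In the class as counted, 67 steps, eight of ten shifts lie from -0.5 kcal/mol to -0.1 kcal/mol, around a median of -0.4 kcal/mol; this step belongs to those counted and lies within that span. When a further step of the class is taken up, take 0.4 kcal/mol off the value in the gas phase, and the result estimates that step's barrier in the conductor-like model of acetonitrile; the margin on that is 0.3 kcal/mol, the span's greatest distance from the median; the margin speaks of the shift alone and leaves open whether the continuum model is right; more than half of the median shift is margin here (0.3 kcal/mol of 0.4 kcal/mol): the direction carries to a further step, the size much less so. For the step at hand, 7.1 kcal/mol less 0.4 kcal/mol gives 6.7 kcal/mol, the very value computed in the conductor-like model of acetonitrile, to the tenth; had nothing been taken off, 0.4 kcal/mol would lie between the two.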